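`C[Si](C)(C)c1cc[c:3](-[c:1]2[n:4][o:8][c:7](=O)[o:6]2)cn1`

What does this six-membered nitrogen ring with the five-membered ring on it turn into, and how high is the barrier on the way there?

Begin with what is drawn around the reacting atoms. C3 is a carbon of the six-membered ring, and it carries the five-membered ring through C1. The two ring carbons next to C3 each bear a hydrogen. The trimethylsilyl group stands on the carbon para to C3, beside the ring nitrogen, and it takes part in none of the bond changes. The five-membered ring runs C1, N4, O8, C7, O6 and back to C1. C1 is bonded to C3, N4 and O6. N4 is bonded to O8, so the ring holds a nitrogen-oxygen bond. C7 stands between the two ring oxygens and also bears a carbonyl oxygen outside the ring.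

The reaction as drawn is `C[Si](C)(C)c1cc[c:3](-[c:1]2[n:4][o:8][c:7](=O)[o:6]2)cn1>>C[Si](C)(C)c1cc[c:3]([N:4]=[C:1]=[O:6])cn1.O=[C:7]=[O:8]`.

Now read the two sides against each other. On the right, C7 has left as carbon dioxide, taking O8 and its carbonyl oxygen with it. N4-O8 breaks, and C7-O6 breaks. O8-C7 rises to a double bond. Of the five-membered ring, N4, C1 and O6 remain, now as an open chain, the isocyanate group. C1-O6 rises to a double bond. The six-membered ring has changed its partner as well: C3-C1 breaks, and C3-N4 forms. The six-membered ring therefore ends up on nitrogen. All of these changes belong to one step with one saddle point, and the height of that saddle point is the next question.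

No structure was relaxed in a solvent: each number there rests on single points at the gas-phase geometries and is set against the gas phase; energies are electronic, at B3LYP-D3(BJ)/def2-SVP, the barrier counted from the minimum at the reactant end of the path; 0.5 kcal/mol or less counts as about the same.

The step has a barrier of 42.0 kcal/mol in the gas phase.

With the conductor-like model, acetonitrile lowers the barrier by 0.1 kcal/mol; toluene leaves it unchanged to the tenth of a kcal/mol: both count as about the same as in the gas phase.

With SMD, acetonitrile lowers the barrier by 0.2 kcal/mol; toluene leaves it unchanged to the tenth of a kcal/mol: both count as about the same as in the gas phase.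

The conductor-like model and SMD lie within 0.5 kcal/mol of each other in the barrier, for each solvent.

Charges are IAO charges.

The labelled atoms are C3 of the six-membered ring and C1, N4, O8, C7 and O6 of the five-membered ring as drawn; at them C3-N4 forms, C3-C1, N4-O8 and C7-O6 break, and C1-O6 and O8-C7 rise to double bonds.

The labelled atoms bear 0.36 e more charge, whatever its sign, at the transition state than at the reactant end of the path.

Of every 100 steps computed alike whose labelled atoms bear over 0.10 e more charge, signs aside, at the transition state, acetonitrile in the conductor-like model lowers the barrier in 62, leaves it about the same in 21 and raises it in 17: this step is one of the 21 with about the same barrier; in SMD acetonitrile leaves this step's barrier about the same.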